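`Clc1ccc([C:3](c2ccc(Cl)cc2)=[O+:5][O-:8])cc1.[OH2:2]>>Clc1ccc([C:3](c2ccc(Cl)cc2)([O:5][OH:8])[OH:2])cc1`

`Fc1cccc([C:3](c2cccc(F)c2)=[O+:5][O-:8])c1.[OH2:2]>>Fc1cccc([C:3](c2cccc(F)c2)([O:5][OH:8])[OH:2])c1`

The two reactions shown share their class: either one, taken from left to right as drawn, is an addition of the O-H bond of a single water or alcohol molecule across a carbonyl oxide, computed in the gas phase.

Single change between the two: the aryl group on C3. The 4-chlorophenyl member has two 4-chlorophenyl groups there, the 3-fluorophenyl member two 3-fluorophenyl groups. The bond changes are the same for both members. Left-hand side: two separate molecules. One is the carbonyl oxide, with C3 double-bonded to O5, a formal plus charge on O5 and a formal minus charge on the terminal O8. The other is one water, whose O2 carries H2. Right-hand side: one neutral molecule. C3 holds O2 as a hydroxyl oxygen and O5 as the inner oxygen of a chain that ends in O8, with the former H2 on O8. New on the right: the C3-O2 bond and the O8-H2 bond. Gone: the O2-H2 bond. C3-O5 drops to a single bond, and both formal charges are gone. Now the place of the group. On both sides each aryl ring is bonded straight to C3 through one ring carbon, so the ring sits on an atom whose bonds change. Each halogen stands further off, out on its ring. In the 4-chlorophenyl member the chlorine is para to the ring carbon bonded to C3; in the 3-fluorophenyl member the fluorine is meta to it.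

What is compared throughout is the electronic reaction energy at B3LYP-D3(BJ)/def2-SVP; a reaction energy is, for both members, the difference between the separate, relaxed molecules of the two sides, left-hand side subtracted from right-hand side; lower means further towards the negative; at 1.0 kcal/mol or less apart, two reaction energies are too close to call; reactants and products keep their gas-phase structures, and the solvent model is applied to these in a single-point calculation.

In the gas phase the reaction energy of the 4-chlorophenyl member is -40.3 kcal/mol and that of the 3-fluorophenyl member -41.6 kcal/mol: the 3-fluorophenyl member is lower in reaction energy by 1.3 kcal/mol.

The reaction energies in a conductor-like polarizable continuum model of toluene are -37.4 kcal/mol (the 4-chlorophenyl member) and -38.6 kcal/mol (the 3-fluorophenyl member): the 3-fluorophenyl member is lower in reaction energy by 1.2 kcal/mol.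

On paper, the 3-fluorophenyl member's reaction forwards and the 4-chlorophenyl member's backwards add up to an exchange, whose energy is the 3-fluorophenyl member's reaction energy less the 4-chlorophenyl member's.

From the gas phase to the conductor-like model of toluene, +2.9 kcal/mol is the shift of the 4-chlorophenyl member's reaction energy and +3.0 kcal/mol that of the 3-fluorophenyl member's; that takes the difference from -1.3 kcal/mol to -1.2 kcal/mol: a change of 0.1 kcal/mol.

For 132 pairs from 95 reactions of the class, the median shift of a reaction energy is 3.6 kcal/mol in size, the median change of a difference 0.3 kcal/mol; eight in ten differences change by 0.7 kcal/mol or less; ranking is possible in the gas phase for 87 pairs: in the conductor-like model of toluene the ranking comes out the same in 81, opposite in none, too close to call in 6; this pair is part of that count.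

Looking ahead to the next pair of this class, carry the difference in the gas phase over unchanged; eight times out of ten the difference in the conductor-like model of toluene lies within 0.7 kcal/mol of that; the lower member stays the lower in 81 of 87 pairs that can be ranked; the 0.3 kcal/mol of a difference compares with 3.6 kcal/mol for a reaction energy on its own: at least double; what is measured is the change of medium, not the error of the continuum model.

In this pair the difference changes by 0.1 kcal/mol, within the rule's 0.7 kcal/mol; and the 3-fluorophenyl member keeps the lower reaction energy from the gas phase to the conductor-like model of toluene.

How often such an estimate holds was counted on some computed cases of the class; for further cases it may hold less often.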